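`C[C@@H:1]1[CH2:6][C:9](CC#N)=[N:8]1>>C/[CH:1]=[N:8]/[C:9](CC#N)=[CH2:6]`

`CCC(=O)[C:9]1=[N:8][C@@H:1](C)[CH2:6]1>>CCC(=O)[C:9](/[N:8]=[CH:1]/C)=[CH2:6]`

As drawn, from left to right, either reaction is a four-electron ring opening of a 1-azetine.

The cyanomethyl member and the propanoyl member share one core: each starting molecule is a four-membered ring, an azetine. Its ring atoms run C1, C6, C9, N8, with a double bond between C9 and N8. C1 is a stereocentre carrying a methyl group, and C6 is a ring methylene. In both members C6-C1 breaks and the ring opens, and no new bond joins atoms that were apart. In the same step C9-N8 drops to a single bond, N8-C1 rises to a double bond and C6-C9 rises to a double bond. The one group that is changed sits directly on C9, a reacting atom: a cyanomethyl group in one member, a propanoyl group in the other. Each product is an open-chain azadiene with a methylene end at C6 and a carbon-nitrogen double bond between N8 and C1, which still carries its methyl group.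

The numbers compared are electronic energies at B3LYP-D3(BJ)/def2-SVP; two barriers that lie 1.0 kcal/mol or less apart count as too close to call; the zero of both barriers is the reactant at its lowest located minimum; one set of geometries, from the gas phase, serves both media.

The cyanomethyl member comes to a barrier of 32.1 kcal/mol in the gas phase, the propanoyl member to one of 31.0 kcal/mol, a gap of 1.1 kcal/mol with the propanoyl member as the lower.

The cyanomethyl member's barrier stands at 32.2 kcal/mol and the propanoyl member's at 30.5 kcal/mol in a conductor-like polarizable continuum model of acetonitrile; the propanoyl member's is the lower by 1.7 kcal/mol.

The cyanomethyl member's barrier moves by +0.1 kcal/mol from the gas phase to the conductor-like model of acetonitrile, the propanoyl member's by -0.5 kcal/mol; the gap between the two, counted as the propanoyl member's barrier less the cyanomethyl member's, changes from -1.1 kcal/mol to -1.7 kcal/mol, by 0.6 kcal/mol.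

Among 399 counted pairs that 336 reactions of the class form, a gap moves by 0.4 kcal/mol in the median where a barrier moves by 0.4 kcal/mol (sizes alone), and by 0.9 kcal/mol or less in eight pairs of ten; 266 of the pairs have a gap that is called in the gas phase: in the conductor-like model of acetonitrile the order is kept in 248 of these, turned round in none and too close to call in 18; this pair is among those counted.

If a further pair of this class is in question, what the gap is in the gas phase serves as the estimate in the conductor-like model of acetonitrile, and 0.9 kcal/mol is what eight of ten keep within; a barrier by itself moves by 0.4 kcal/mol in the median, no further than a gap (0.4 kcal/mol); how true the continuum model is lies outside these numbers.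

The gap of this pair moves by 0.6 kcal/mol, which lies within the 0.9 kcal/mol of eight in ten; the pair's order holds: the propanoyl member has the lower barrier in the gas phase and in the conductor-like model of acetonitrile.

How often such an estimate holds was counted on some computed cases of the class; for further cases it may hold less often.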